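`C/[N:7]=[N+:3](\C)[N-:5]c1c(F)c(F)c(F)c(F)c1F.C[C:4]#[CH:2]`

The ring of atoms in which the bonds change has five members at the transition state: N7, N3 and N5 from one reactant, C2 and C4 from the other, as the labels show in `C/[N:7]=[N+:3](\C)[N-:5]c1c(F)c(F)c(F)c(F)c1F.C[C:4]#[CH:2]>>C[N:7]1[N:3](C)[N:5](c2c(F)c(F)c(F)c(F)c2F)[C:4](C)=[CH:2]1`.

Start with the left-hand reactant as drawn. It is a chain of three nitrogens. N7 carries a methyl group and is double-bonded to N3. N3 carries a second methyl group and the formal plus charge. N5 carries the formal minus charge and a pentafluorophenyl ring. The other reactant is propyne, a small terminal alkyne: C4 holds the methyl group, C2 holds the alkyne hydrogen, and the two are joined by the triple bond.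

What has to happen? The ends of the nitrogen chain are N7 and N5, and the ends of the triple bond are C2 and C4, so two new bonds can close a ring. The product as drawn tells which end meets which: N7-C2 forms, and N5-C4 forms. N7-N3 drops to a single bond, and C2-C4 ends as a double bond, the one double bond of the new ring.

Now read the product. It is a five-membered ring with three nitrogens in a row, and each of those nitrogens carries three single bonds, so the formal charges of the chain are gone. The methyl group on C4 stands next to N5 with its pentafluorophenyl ring, and the hydrogen on C2 stands next to N7 with its methyl group. N3 keeps its methyl group in the middle of the chain. The pentafluorophenyl ring keeps all five fluorines, and no bond on it changes.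

How high is the barrier to this ring closure?

Energies are electronic, at B3LYP-D3(BJ)/def2-SVP; the barrier is counted from the complex of the two partners; each number in a solvent rests on single points at the gas-phase geometries and is set against the gas phase; 0.5 kcal/mol or less counts as about the same. The calculation gives the ring closure a barrier of 20.5 kcal/mol in the gas phase. In acetonitrile the conductor-like model raises the barrier by 2.0 kcal/mol and SMD raises it by 1.8 kcal/mol. In toluene the conductor-like model raises the barrier by 1.1 kcal/mol and SMD raises it by 0.5 kcal/mol: the second counts as about the same as in the gas phase. Acetonitrile leaves the barrier 0.9 kcal/mol above where toluene leaves it, both in the conductor-like model. By charge is meant the IAO charge. The labelled atoms are the three chain nitrogens N7, N3 and N5 and the two alkyne carbons C2 and C4; at them N7-C2 and N5-C4 form, N7-N3 drops to a single bond and C2-C4 goes from a triple to a double bond. At the transition state the labelled atoms bear 0.31 e less charge, signs aside, than at the reactant end of the path. Of every 100 steps computed alike whose labelled atoms bear over 0.10 e less charge, signs aside, at the transition state, acetonitrile in the conductor-like model lowers the barrier in 31, leaves it about the same in 35 and raises it in 34: this step is one of the 34 with the higher barrier; in SMD acetonitrile raises this step's barrier.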